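`FC(F)(F)/[CH:2]=[CH:6]/[CH:3]=[CH2:8].C[C:1]#[C:5]C#N>>C[C:1]1=[C:5](C#N)[C@@H:2](C(F)(F)F)[CH:6]=[CH:3][CH2:8]1`

`C/[CH:2]=[CH:6]/[CH:3]=[CH2:8].C[C:1]#[C:5]C#N>>C[C@@H:2]1[CH:6]=[CH:3][CH2:8][C:1](C)=[C:5]1C#N`

As drawn, from left to right, either reaction is a Diels-Alder reaction with an alkyne as the dienophile.

Same in both the trifluoromethyl member and the methyl member: the dienophile is one alkyne, with the triple bond C1-C5, a methyl group on C1 and a cyano group on C5. The diene in each is an open chain of four carbons, C2, C6, C3 and C8, with double bonds C2-C6 and C3-C8 and a methylene end at C8. Two bonds form, C8-C1 and C2-C5. No bond breaks outright. In the drawn structures, C3-C6 rises to a double bond, C8-C3 and C6-C2 each drop to a single bond, and C1-C5 drops to a double bond.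

The one change is the group on C2: a trifluoromethyl group in the trifluoromethyl member, a methyl group in the methyl member. C2 is one end of the diene and takes a new bond, so the changed group sits directly on a reacting atom.

Product of each member: a six-membered ring of C1, C5, C2, C6, C3 and C8, with double bonds C1-C5 and C3-C6. C8 is a ring methylene, and C2 carries one hydrogen and the changed group. C1 keeps its methyl group, C5 its cyano group.

The energies at both levels rest on the geometries optimised at B3LYP-D3(BJ)/def2-SVP; the zero of both barriers is the separated molecules; no lower barrier is named where the two lie within 1.0 kcal/mol; every barrier below is an electronic energy in the gas phase.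

The trifluoromethyl member's barrier stands at 20.2 kcal/mol and the methyl member's at 14.8 kcal/mol at B3LYP-D3(BJ)/def2-SVP: the methyl member has the lower barrier, by 5.4 kcal/mol.

At B3LYP-D3(BJ)/def2-TZVP, the trifluoromethyl member has a barrier of 23.6 kcal/mol and the methyl member one of 17.7 kcal/mol; the methyl member's is the lower by 5.9 kcal/mol.

Going from B3LYP-D3(BJ)/def2-SVP to B3LYP-D3(BJ)/def2-TZVP, the barrier of the trifluoromethyl member moves by +3.4 kcal/mol, that of the methyl member by +2.9 kcal/mol; taken as the methyl member's barrier less the trifluoromethyl member's, the gap is -5.4 kcal/mol at B3LYP-D3(BJ)/def2-SVP and -5.9 kcal/mol at B3LYP-D3(BJ)/def2-TZVP, a move of 0.5 kcal/mol.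

Among 215 counted pairs that 239 reactions of the class form, a single barrier moves by a median of 2.5 kcal/mol, the gap of a pair by a median of 0.2 kcal/mol, signs left aside; eight of ten gaps stay within 0.5 kcal/mol; of the 138 pairs with a called gap at B3LYP-D3(BJ)/def2-SVP the order is the same at B3LYP-D3(BJ)/def2-TZVP for 124, the other way round for none and too close to call for 14; this pair is one of those counted.

With a further pair of the class in view, what the gap is at B3LYP-D3(BJ)/def2-SVP serves as the estimate at B3LYP-D3(BJ)/def2-TZVP, and eight of ten stay within 0.5 kcal/mol of that; against a gap's 0.2 kcal/mol, a barrier's own median move is 2.5 kcal/mol: twice as much or more; the 0.5 kcal/mol comes from the spread of the gaps' moves and says nothing of the error of either level.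

Worked on this pair: a move of 0.5 kcal/mol, within the allowance of 0.5 kcal/mol; and the order stands: the lower barrier is the methyl member's at B3LYP-D3(BJ)/def2-SVP and at B3LYP-D3(BJ)/def2-TZVP.

How often such an estimate holds was counted on some computed cases of the class; for further cases it may hold less often.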